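`FC(F)[C:3]#[N+:4][S-:7].C/[N:5]=[CH:9]/CC(F)(F)F>>C[N:5]1[C:3](C(F)F)=[N:4][S:7][C@@H:9]1CC(F)(F)F`

`FC(F)[C:3]#[N+:4][S-:7].C/[N:5]=[CH:9]/CC(F)F>>C[N:5]1[C:3](C(F)F)=[N:4][S:7][C@@H:9]1CC(F)F`

The two reactions shown share their class: either one, taken from left to right as drawn, is a 1,3-dipolar cycloaddition of a nitrile sulfide to an imine.

The same nitrile sulfide stands on the left-hand side of both schemes: a difluoromethyl group on C3, then the chain C3, N4, S7, with the plus charge on N4 and the minus charge on S7. Its partner in each scheme is an imine whose nitrogen N5 carries a methyl group and whose carbon C9 carries a hydrogen and a side chain. On the right-hand side of each stands one neutral molecule, with a five-membered ring made of C3, N4, S7, C9 and N5. Two bonds are new there: C3-N5 forms between the nitrile carbon and the imine nitrogen, and S7-C9 forms between the sulfur and the imine carbon. No bond is gone outright. The triple bond C3-N4 is drawn as a double bond in the ring, and N5-C9 drops to a single bond.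

The one change between the members lies in the side chain on C9. That chain is a methylene carbon bearing a trifluoromethyl group in the trifluoromethyl member and a difluoromethyl group in the difluoromethyl member. On both sides of the arrow the changed group sits on that methylene carbon, one carbon away from the reacting atom C9.

Only the kind of energy changes; level and medium stay B3LYP-D3(BJ)/def2-SVP and the gas phase; a reaction energy is, for both members, the difference between the separate, relaxed molecules of the two sides, left-hand side subtracted from right-hand side; reaction energies are ranked with their signs, the more negative being the lower, and not ranked at 1.0 kcal/mol or less apart; structures are not part of the comparison: reactants and products are those of B3LYP-D3(BJ)/def2-SVP, and so are the harmonic frequencies; free energy is meant at 298.15 K, with each molecule as an ideal gas at 1 atm; both reactions join two molecules into one; the entropy lost with the free motion of two molecules enters only the free energy, with a plus sign.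

The reaction energies in electronic energy are -49.8 kcal/mol (the trifluoromethyl member) and -50.9 kcal/mol (the difluoromethyl member); the difluoromethyl member's reaction energy is the lower of the two, by 1.1 kcal/mol.

In free energy, -31.4 kcal/mol is computed as the reaction energy of the trifluoromethyl member, -32.0 kcal/mol as that of the difluoromethyl member: too close to call, the difference being 0.6 kcal/mol.

The difference, the difluoromethyl member's reaction energy less the trifluoromethyl member's, is itself a reaction energy: that of a formal exchange, the difluoromethyl member's reaction run forwards and the trifluoromethyl member's run backwards.

On going from electronic energy to free energy the reaction energy of the trifluoromethyl member shifts by +18.4 kcal/mol, the one of the difluoromethyl member by +18.9 kcal/mol: the difference goes from -1.1 kcal/mol to -0.6 kcal/mol, a change of 0.5 kcal/mol.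

Within the class (67 counted pairs from 56 reactions), this change of the kind of energy shifts a reaction energy by 17.4 kcal/mol and the difference within a pair by 0.6 kcal/mol, median sizes; in eight pairs out of ten the difference changes by at most 2.0 kcal/mol; a lower member is named in electronic energy in 51 pairs; in free energy that member stays lower in 47, gives way in none, and the call is too close in 4; this pair is part of that count.

For one more pair from the class, the difference in electronic energy serves as the estimate in free energy, to within 2.0 kcal/mol eight times out of ten; the ranking is kept in 47 of 51 ranked pairs; one reaction energy alone shifts by 17.4 kcal/mol in the median, at least double the 0.6 kcal/mol of a difference; the counts compare one setting with the other and give no verdict on the harmonic treatment.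

Carried over unchanged, this pair's difference would be off by 0.5 kcal/mol, within the 2.0 kcal/mol allowed; and a ranking is possible in electronic energy (the difluoromethyl member lower) but not in free energy.

How often such an estimate holds was counted on some computed cases of the class; for further cases it may hold less often.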